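Let us begin with the groups around the reacting atoms. In `C1CC1/[CH:3]=[S+:6]/[O-:8]` a cyclopropyl ring sits on C3, C3 is double-bonded to S6, and S6 carries O8, which has the negative formal charge. In `COC(=O)[C:4]#[C:7]C(F)(F)F` the ester group sits on C4 and the trifluoromethyl group on C7, and C4 and C7 are the two ends of the triple bond. Now we write the whole step on the board: `C1CC1/[CH:3]=[S+:6]/[O-:8].COC(=O)[C:4]#[C:7]C(F)(F)F>>COC(=O)[C:4]1=[C:7](C(F)(F)F)[C@@H:3](C2CC2)[S:6][O:8]1`.

The step drawn here, read from left to right, is a 1,3-dipolar cycloaddition of a sulfine (a thiocarbonyl oxide) to an alkyne.

Reading the drawing, C3-C7 forms and O8-C4 forms, so a ring of five atoms closes. C3-S6 drops to a single bond, and C7-C4 is drawn as a double bond in the product.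

How high is the saddle point between these two ends? From which starting point do we count it? And what becomes of the number when we keep the geometries and change the level?

We need a convention for the board: the level is ωB97M-V/def2-TZVP//B3LYP-D3(BJ)/def2-SVP in the gas phase and the energies are given in electronic energy, unless something else is named; a barrier is counted from the separated molecules. For this saddle point, the calculation finds a barrier of 14.6 kcal/mol in electronic energy above the separated molecules at ωB97M-V/def2-TZVP//B3LYP-D3(BJ)/def2-SVP in the gas phase.

Now the starting point. The path has a minimum at its reactant end, and that minimum is a starting point of its own. Taken as the zero, it gives the same saddle point a barrier of 21.4 kcal/mol in electronic energy above the complex of the two partners at ωB97M-V/def2-TZVP//B3LYP-D3(BJ)/def2-SVP in the gas phase.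

And where the geometries were optimised, how far apart do the two zeros lie? Counted from the complex of the two partners the barrier in electronic energy at B3LYP-D3(BJ)/def2-SVP in the gas phase is 11.5 kcal/mol higher than counted from the separated molecules. One caution: in a basis of this size each partner borrows the other's basis functions once the two are close, which lowers the complex and the transition state by a few kcal/mol against the separated molecules (basis-set superposition).

Let us now hold the geometries fixed and vary only the level. Side by side, the barrier in electronic energy above the separated molecules in the gas phase, always with the saddle point and the minima on both sides as optimised at B3LYP-D3(BJ)/def2-SVP, comes to 3.7 kcal/mol at B3LYP-D3(BJ)/def2-SVP, 4.0 kcal/mol at B3LYP-D3(BJ)/6-31G(d), 12.3 kcal/mol at ωB97X-D/6-311+G(d,p) and 14.6 kcal/mol at ωB97M-V/def2-TZVP.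

We can take the shifts one at a time. In electronic energy in the gas phase, the change from B3LYP-D3(BJ)/def2-SVP to B3LYP-D3(BJ)/6-31G(d)//B3LYP-D3(BJ)/def2-SVP moves the barrier, counted from the separated molecules, by 0.3 kcal/mol, which counts as about the same. Next, in electronic energy in the gas phase, the change from B3LYP-D3(BJ)/def2-SVP to ωB97X-D/6-311+G(d,p)//B3LYP-D3(BJ)/def2-SVP raises the barrier, counted from the separated molecules, by 8.6 kcal/mol.

Where does this path lead? It ends at the ring `COC(=O)C1=C(C(F)(F)F)[C@@H](C2CC2)SO1`. The step has a reaction energy of -58.6 kcal/mol in electronic energy between the minima at the two ends of the path at B3LYP-D3(BJ)/def2-SVP in the gas phase. It also has a reaction energy of -51.7 kcal/mol in electronic energy between the minima at the two ends of the path at ωB97M-V/def2-TZVP//B3LYP-D3(BJ)/def2-SVP in the gas phase.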